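`[CH3:7][OH:5].FC[CH:4]=[O:9]>>[CH2:7]=[O:5].FC[CH2:4][OH:9]`

`[CH3:7][OH:5].Clc1cccc(C[CH:4]=[O:9])c1>>[CH2:7]=[O:5].Clc1cccc(C[CH2:4][OH:9])c1`

The two reactions drawn here belong to one class: read from left to right, each is an uncatalysed transfer of two hydrogens from an alcohol to a carbonyl group.

The fluoro member and the 3-chlorophenyl member start from the same alcohol, methanol, and in each it meets an aldehyde. In methanol, C7 carries H7 and O5 carries H5. In the aldehyde, C4 is the carbonyl carbon and O9 is its oxygen. The same two bonds form in each reaction: H7-C4 and H5-O9. The same two bonds break: H7-C7 and O5-H5. C7-O5 rises to a double bond, and C4-O9 drops to a single bond. One group is changed. Each aldehyde has a methylene carbon bonded to C4, and the changed group stands on that carbon, next to a reacting atom and on no atom that gains or loses a bond. In the fluoro member it is a fluorine atom. In the 3-chlorophenyl member it is a benzene ring with a chlorine meta to the methylene carbon. One product is formaldehyde, made from methanol. The other is a primary alcohol, in which C4 bears the former H7 and O9 bears the former H5. The fluoro member's alcohol keeps the fluorine, and the 3-chlorophenyl member's keeps the chlorinated ring.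

The geometries come from B3LYP-D3(BJ)/def2-SVP for both levels; the zero of both barriers is the separated molecules; gaps of 1.0 kcal/mol or less are left uncalled; the numbers compared are electronic energies in the gas phase.

The fluoro member comes to a barrier of 22.9 kcal/mol at B3LYP/def2-SVP, the 3-chlorophenyl member to one of 25.2 kcal/mol; between the two lies a gap of 2.3 kcal/mol, the fluoro member being the lower.

The barriers at B3LYP-D3(BJ)/def2-SVP are 19.6 kcal/mol for the fluoro member and 19.6 kcal/mol for the 3-chlorophenyl member; to the tenth there is no gap: too close to call.

The fluoro member's barrier moves by -3.3 kcal/mol from B3LYP/def2-SVP to B3LYP-D3(BJ)/def2-SVP, the 3-chlorophenyl member's by -5.6 kcal/mol; with its sign, as the 3-chlorophenyl member's barrier less the fluoro member's, the gap reads +2.3 kcal/mol and then 0.0 kcal/mol: a move of 2.3 kcal/mol.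

With 250 pairs of 226 reactions of this class counted, a barrier's move has a median size of 5.2 kcal/mol, a gap's move one of 0.6 kcal/mol, and eight of ten gaps move by no more than 1.2 kcal/mol; among the 144 pairs with a called gap at B3LYP/def2-SVP the order is the same at B3LYP-D3(BJ)/def2-SVP for 111, the other way round for none and too close to call for 33; this pair is one of those counted.

Turning to a further pair of the class, the gap at B3LYP-D3(BJ)/def2-SVP is usually found within 1.2 kcal/mol of the gap at B3LYP/def2-SVP; against a gap's 0.6 kcal/mol, a barrier's own median move is 5.2 kcal/mol: twice as much or more; the 1.2 kcal/mol comes from the spread of the gaps' moves and says nothing of the error of either level.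

With 2.3 kcal/mol, the move of this pair's gap lies beyond the allowance of 1.2 kcal/mol; and the order that is called at B3LYP/def2-SVP cannot be called at B3LYP-D3(BJ)/def2-SVP.

How often such an estimate holds was counted on some computed cases of the class; for further cases it may hold less often.

On the same geometries the more reliable ωB97M-V/def2-TZVP gives barriers of 29.0 kcal/mol for the fluoro member and 29.5 kcal/mol for the 3-chlorophenyl member.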